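Student: What happens to the atoms in this step, and how far can I carry its numbers to a further step of the same kind?

Tutor: Start from the drawing, `COC(=O)[c:8]1nc[cH:1][n:2][n:4]1.COB(OC)[C:7]#[CH:5]>>COB(OC)[c:7]1[c:8](C(=O)OC)nc[cH:1][cH:5]1.[N:2]#[N:4]`: a methyl ester group sits on C8, and a boron atom carrying two methoxy groups sits on C7. As drawn, from left to right, this step is a Diels-Alder reaction of a triazine or pyridazine with an alkyne in which dinitrogen leaves in the same kinetic step. From the saddle point the path followed at this level leads down to the aromatic ring and dinitrogen and passes the bicyclic adduct's geometry without stopping at a minimum.

The left side holds two molecules. One is a six-membered ring of three nitrogen and three carbon atoms, the triazine. In that ring, C8 stands between N4 and an unlabelled ring nitrogen, N4 is bonded to N2, and N2 is bonded to C1, which carries one hydrogen. The other molecule is the alkyne, with C7 and C5 joined by a triple bond and one hydrogen on C5. The right side also holds two molecules. One is a pyridine, a six-membered ring with one nitrogen atom, and the other is dinitrogen, made of N2 and N4. Two bonds are new on the product side: C8-C7 and C1-C5. Two are gone: C8-N4 and N2-C1. N4-N2, a ring bond of the triazine, is the triple bond of dinitrogen on the right. C7-C5, the triple bond of the alkyne, is a ring bond of the pyridine. The ester-bearing C8 and the boron-bearing C7 are neighbours in the pyridine, and C5 and C1 are neighbours too, each with its hydrogen.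

One set of geometries, optimised at B3LYP-D3(BJ)/def2-SVP, serves both levels; a reaction energy is the difference between the separate, relaxed molecules of the two sides; the comparison is of electronic energies in the gas phase. At M06-2X/def2-TZVP this step's reaction energy is -100.9 kcal/mol; at ωB97M-V/def2-TZVP it is -102.1 kcal/mol: the reaction energy shifts by -1.2 kcal/mol. For this class (156 counted steps), the same change of level shifts the reaction energy by -1.3 kcal/mol in the median, by -2.0 kcal/mol to -0.8 kcal/mol in eight of ten; this step, one of those counted, lies inside that span. For a further step of this class, the class's rule gives its reaction energy at ωB97M-V/def2-TZVP as the one at M06-2X/def2-TZVP less 1.3 kcal/mol, with a margin of 0.7 kcal/mol, that span's farthest reach from its median; the margin is on the shift between the two levels alone, not on how accurate either level is. Applied to this step, the rule turns -100.9 kcal/mol into -102.2 kcal/mol (less 1.3 kcal/mol), against -102.1 kcal/mol at ωB97M-V/def2-TZVP; the difference, 0.1 kcal/mol, is inside the margin.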